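In the reaction as drawn, a methyl ester group sits on the reacting carbon of one molecule, and a methoxy group sits on one of the two reacting carbons of the other: `COC(=O)[C:3]#[N+:5][S-:7].CO[C:6]1=[CH:1]CCC1=O>>COC(=O)[C:3]1=[N:5][S:7][C@@H:1]2CCC(=O)[C@:6]12OC`. As drawn, from left to right, this step is a 1,3-dipolar cycloaddition of a nitrile sulfide to an alkene.

The nitrile sulfide, `COC(=O)[C:3]#[N+:5][S-:7]`, is an open chain of three reacting atoms, C3, N5 and S7. C3 carries the ester group and is joined to N5 by a triple bond. N5 bears a formal positive charge, and S7, the terminal atom, bears a formal negative charge. The alkene, `CO[C:6]1=[CH:1]CCC1=O`, is a five-membered carbocycle whose double bond is C6-C1. C6 carries the methoxy group and is bonded to the ketone carbon of the ring. C1 carries one hydrogen and is bonded to a ring methylene carbon. The two methylene carbons stand in sequence between C1 and the ketone carbon.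

Two bonds form. C3-C6 forms between the ester-bearing carbon and the methoxy-bearing carbon, and S7-C1 forms between the sulfur end of the chain and the hydrogen-bearing carbon of the alkene. C6-C1 drops to a single bond. C3-N5, drawn as a triple bond in the reactant, is drawn as a double bond in the product, and the formal charges on N5 and S7 are gone.

The product, `COC(=O)[C:3]1=[N:5][S:7][C@@H:1]2CCC(=O)[C@:6]12OC`, holds a new five-membered ring of C3, N5, S7, C1 and C6, fused to the carbocycle at C6-C1. In it, C3 bears the ester group, C6 is a quaternary carbon that keeps its methoxy group, and C1 bears sulfur and its one hydrogen.

In this class two molecules meet at the saddle point; level, geometries and harmonic frequencies: B3LYP-D3(BJ)/def2-SVP; ideal gases, 298.15 K, 1 atm each; barriers count from the separated molecules. Added here are the changes in zero-point energy and thermal enthalpy and the entropy term, which is minus the temperature times the change in entropy. This reaction's barrier: 3.6 kcal/mol in electronic energy, 17.9 kcal/mol in free energy; the correction is +14.3 kcal/mol. Two molecules become one unit at the saddle point, so free motion turns into vibration: the entropy term alone comes to +13.9 kcal/mol. In the 491 reactions counted for this class the median correction is +13.3 kcal/mol, four in five from +12.2 kcal/mol to +14.8 kcal/mol; here it lies inside that range. A margin of 1.5 kcal/mol around the electronic barrier plus 13.3 kcal/mol took in at least four in five of these reactions: keep it for a further reaction. 3.6 kcal/mol plus 13.3 kcal/mol makes 16.9 kcal/mol; computed: 17.9 kcal/mol; the gap, 1.0 kcal/mol, lies inside the margin.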